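I begin with what the forecaster could see: the structures, the bonds that change, the level, the medium and the question asked. It could see no number of the calculation. So I start where it started, with the step as drawn: `[O:3]([c:8]1[cH:9]c(nn1-c1ncccc1)C1CCCC1)[CH2:1][CH:4]=[CH2:5]>>N1([C:8](=[O:3])[C@H:9](C(=N1)C1CCCC1)[CH2:5][CH:4]=[CH2:1])c1ccccn1`.

The step is a Claisen shift of an allyl aryl ether.

I read the reactant. A five-membered ring holds two adjacent nitrogens. One nitrogen carries a pyridine ring. The other nitrogen is bonded to the ring carbon with the cyclopentyl group. C9 carries a hydrogen, and C8 carries O3. From O3 the allyl chain runs through C1 and C4 to C5. Now the product. C5-C9 forms. C1-O3 breaks. C8-C9 becomes a single bond. O3-C8 becomes a double bond. C4-C1 becomes a double bond. C5-C4 turns into a single bond. That much is settled by the drawings.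

Now the forecaster's reasoning on the cost. The forecaster reasoned that the cost had two parts: breaking the carbon-oxygen bond and giving up the stabilisation of the ring. A benzene ring would make the step expensive. The forecaster argued that this ring had less to lose. It judged C9 to be the most electron-rich carbon of the ring. It expected an exothermic step with a strong carbonyl in the product. Those features should lower the barrier somewhat. The pyridyl group was thought to act only weakly at the reacting centres. The forecaster concluded with one figure for the barrier.

Then the geometry. The forecaster pictured a dissociative transition state. It reasoned that polar character should keep the carbon-oxygen bond well stretched. It expected C5-C9 to remain the longer of the two.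

I turn to the calculation. Both geometries and energies were taken from OrbMol v2, a neural network potential. Numbers mean gas-phase electronic energy, measured from the path's first minimum.

How high is the saddle point? The calculated step has a barrier of 28.0 kcal/mol. The blind forecast of 32.0 kcal/mol for the barrier lies 4.0 kcal/mol over the calculated value. One initial conformer stands behind the barrier.

Next comes a -10.2 kcal/mol reaction energy between the minima at either end.

I want the bonds now, one pair at a time. Wiberg bond orders were computed with GFN2-xTB. The two drawn changes appear as C1-O3 with a bond order of 0.35 at the saddle point and C5-C9 with a bond order of 0.30. The ring and the carbonyl carbon give C8-C9 with a bond order of 1.23 and O3-C8 with a bond order of 1.43. The allyl chain gives C4-C1 with a bond order of 1.43 and C5-C4 with a bond order of 1.52.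

Last, the two lengths. The carbon-oxygen bond shows C1-O3 measuring 1.44 Å at the path's reactant end and a C1-O3 distance of 2.01 Å at the saddle. The guess of 2.12 Å for C1-O3 is 0.11 Å longer than the calculated value. The new carbon-carbon bond shows C5-C9 of length 1.54 Å at the path's product end and a C5-C9 distance of 2.25 Å at the saddle. The forecast of 2.32 Å for C5-C9 is 0.07 Å longer than the calculated value. The potential approximates ωB97M-V in def2-TZVPD. The energy of the saddle point was lowered by three tenths of a kcal/mol, to match DFT on similar steps.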